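Let us start with what sits on the reacting atoms. On the board we have `CC(C)/[CH:4]=[S+:6]/[O-:2].CN(C)C(=O)[CH:3]=[CH2:7]>>CC(C)[C@@H:4]1[S:6][O:2][C@H:3](C(=O)N(C)C)[CH2:7]1`. In the left-hand molecule, C4 carries an isopropyl group and one hydrogen and is joined to S6, and S6 carries O2. S6 has a formal positive charge and O2 a formal negative one. In the alkene, C3 carries the dimethylcarbamoyl group, and C7 is the methylene end. Two new bonds form, C4-C7 and O2-C3, so a ring of five atoms closes: C4, S6, O2, C3 and C7. C4-S6 and C7-C3 each drop to a single bond.

As drawn, from left to right, this step is a 1,3-dipolar cycloaddition of a sulfine (a thiocarbonyl oxide) to an alkene.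

How high is the saddle point on the way to this ring? And when we say "the barrier", which kind of energy do we mean, and where do we start counting? We need a convention before we quote anything. Unless something else is named, an energy here is an electronic energy at ωB97M-V/def2-TZVP on geometries from B3LYP-D3(BJ)/def2-SVP in the gas phase, and a barrier is counted from the separated molecules. On that footing, the calculation gives a barrier of 12.4 kcal/mol in electronic energy above the separated molecules at ωB97M-V/def2-TZVP//B3LYP-D3(BJ)/def2-SVP in the gas phase.

Now let us walk through the kinds of energy, one at a time, for this same saddle point. With zero-point energy included we have a barrier of 14.2 kcal/mol in electronic energy with zero-point energy above the separated molecules at ωB97M-V/def2-TZVP//B3LYP-D3(BJ)/def2-SVP in the gas phase. Next comes a barrier of 13.4 kcal/mol in enthalpy above the separated molecules at ωB97M-V/def2-TZVP//B3LYP-D3(BJ)/def2-SVP in the gas phase. Then we reach a barrier of 28.4 kcal/mol in free energy (harmonic, 1 atm) above the separated molecules at ωB97M-V/def2-TZVP//B3LYP-D3(BJ)/def2-SVP in the gas phase. The treatment of the low modes brings us to a barrier of 28.8 kcal/mol in free energy (low modes after Grimme, 1 atm) above the separated molecules at ωB97M-V/def2-TZVP//B3LYP-D3(BJ)/def2-SVP in the gas phase.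

One more choice remains on the board. The standard state of a free energy names the pressure or concentration of each species that the value refers to, and for dissolved species that reference is a fixed concentration. With that reference we write a barrier of 26.5 kcal/mol in free energy (harmonic, 1 M) above the separated molecules at ωB97M-V/def2-TZVP//B3LYP-D3(BJ)/def2-SVP in the gas phase. Keeping the Grimme treatment of the low modes as well, we write a barrier of 26.9 kcal/mol in free energy (low modes after Grimme, 1 M) above the separated molecules at ωB97M-V/def2-TZVP//B3LYP-D3(BJ)/def2-SVP in the gas phase.

Every count so far starts from the separated molecules. There is a second starting point. From it we count a barrier of 19.9 kcal/mol in electronic energy above the complex of the two partners at ωB97M-V/def2-TZVP//B3LYP-D3(BJ)/def2-SVP in the gas phase. In free energy the same zero gives a barrier of 23.1 kcal/mol in free energy (harmonic, 1 atm) above the complex of the two partners at ωB97M-V/def2-TZVP//B3LYP-D3(BJ)/def2-SVP in the gas phase.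

How far apart do the two zeros lie? Counted from the complex of the two partners the barrier in electronic energy at B3LYP-D3(BJ)/def2-SVP in the gas phase is 11.4 kcal/mol higher than counted from the separated molecules. Keep basis-set superposition in mind: with a double-zeta basis, partners that sit close use each other's basis functions, so the complex and the saddle point both come out a few kcal/mol too low relative to the separated molecules.

And where does the step lead? The step has a reaction energy of -28.7 kcal/mol in electronic energy between the minima at the two ends of the path at ωB97M-V/def2-TZVP//B3LYP-D3(BJ)/def2-SVP in the gas phase. The path has a reaction energy of -34.7 kcal/mol in electronic energy between the minima at the two ends of the path at B3LYP-D3(BJ)/def2-SVP in the gas phase.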